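In `C/[N:1]=[N+:6](\C)[N-:4]C(=O)C(F)(F)F.c1csc([C:8]#[CH:3])c1>>C[N:1]1[N:6](C)[N:4](C(=O)C(F)(F)F)[CH:3]=[C:8]1c1cccs1` the bonds to be made are N1-C8 and N4-C3.

As drawn, from left to right, this step is a 1,3-dipolar cycloaddition of an azimine to an alkyne.

What becomes of the bonds already present? C8-C3 is a triple bond in the alkyne and drops to a double bond. N1-N6 is a double bond in the azimine and drops to a single bond. N6-N4 is drawn as a single bond on both sides of the arrow. No bond is drawn as breaking, and every atom of the two reactants ends up in the one product.

What does the azimine bring to the reaction? Its structure is `C/[N:1]=[N+:6](\C)[N-:4]C(=O)C(F)(F)F`, an open chain of three nitrogen atoms in the order N1, N6, N4. The middle atom, N6, has a formal positive charge, and the end atom N4 has a formal negative charge. N1 is uncharged as drawn.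

Which groups sit on that chain? N1 carries a methyl group, and so does N6. N4 carries a trifluoroacetyl group: the carbonyl carbon is bonded directly to N4, and a trifluoromethyl group stands on that carbon.

What does the alkyne bring? Its structure is `c1csc([C:8]#[CH:3])c1`, with the triple bond at the end of the molecule. C3 is the terminal carbon and carries one hydrogen. C8 carries a thiophene ring, joined through the ring carbon next to sulfur. The thiophene ring is drawn unchanged on both sides of the arrow.

Which end meets which? N1, with its methyl group, joins C8, the carbon with the thiophene ring. N4, with its trifluoroacetyl group, joins C3, the carbon with the hydrogen.

What does the product look like? It is `C[N:1]1[N:6](C)[N:4](C(=O)C(F)(F)F)[CH:3]=[C:8]1c1cccs1`, in which N1, N6, N4, C3 and C8 are closed into one ring. N6 stands between N1 and N4, and the double bond of the ring joins C8 and C3. The three nitrogen atoms carry no formal charge, and each keeps its own group. The thiophene ring stands on C8 beside N1, and the hydrogen stands on C3 beside N4.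

What shape do the reacting atoms take at the saddle point? There N1, N6, N4, C3 and C8 form a ring of five atoms.

How far a bond has come means the share that it has made of its change in Wiberg bond order between the path's two ends; energies are electronic, at B3LYP-D3(BJ)/def2-SVP, in the gas phase, counted from the complex of the two partners. This step's barrier is 15.5 kcal/mol and its reaction energy -56.5 kcal/mol. The saddle point has N1-C8 at 2.28 Å (bond order 0.27) and N4-C3 at 2.04 Å (bond order 0.37).

The 158 steps of its class, computed alike, have a median of 30% for how far the two forming bonds have come at the saddle point, and eight of ten lie between 28% and 32%; here it is 30% on the mean: this step lies inside that span. Of these steps the half with a reaction energy of -51.5 kcal/mol or under has its saddle points at a median of 29%, the other half at 30%: within a point of each other: in this class the two halves do not part; this step is of the more downhill half. Its class beside two others computed alike, in the order of their median reaction energies; each gives that median and the median of how far the bonds have come at the saddle points: this step's own class, 158 steps: -51.5 kcal/mol, 30%; 68 steps of the kind a [2+2] cycloaddition of two ketenes to a cyclobutane-1,3-dione: -27.8 kcal/mol, 39%; 73 steps of the kind a 1,5-shift of an acyl group between the two oxygens of an enol ester of a 1,3-dicarbonyl compound: +0.3 kcal/mol, 50%. On a next step of this step's class allow for 2 points to either side of the class's median: eight of ten or more of its steps lie within that.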